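Start with what is drawn, and trust nothing else yet. The diene `C/[CH:4]=[CH:9]/[CH:8]=[CH2:5]` carries a methyl group on C4, and C9 and C8 stand between that carbon and C5, a methylene end. The aldehyde `Brc1ccc(C[CH:1]=[O:7])cc1` has its carbonyl carbon C1 joined to O7 and to the methylene of a benzyl group with a bromine on its ring.

What has to be known next is which end of the diene meets which end of the carbonyl group. Two bonds form on every path, and they can pair in two ways. On the ortho paths C4 meets C1 and C5 meets O7, as in `C/[CH:4]=[CH:9]/[CH:8]=[CH2:5].Brc1ccc(C[CH:1]=[O:7])cc1>>C[C@H:4]1[CH:9]=[CH:8][CH2:5][O:7][C@H:1]1Cc1ccc(Br)cc1`. On the meta paths C5 meets C1 and C4 meets O7, as in `C/[CH:4]=[CH:9]/[CH:8]=[CH2:5].Brc1ccc(C[CH:1]=[O:7])cc1>>C[C@@H:4]1[CH:9]=[CH:8][CH2:5][C@H:1](Cc2ccc(Br)cc2)[O:7]1`. Each pairing then goes by two names, endo and exo: the ortho pair gives `C[C@H:4]1[CH:9]=[CH:8][CH2:5][O:7][C@H:1]1Cc1ccc(Br)cc1` and `C[C@H:4]1[CH:9]=[CH:8][CH2:5][O:7][C@@H:1]1Cc1ccc(Br)cc1`, and the meta pair gives `C[C@@H:4]1[CH:9]=[CH:8][CH2:5][C@H:1](Cc2ccc(Br)cc2)[O:7]1` and `C[C@@H:4]1[CH:9]=[CH:8][CH2:5][C@@H:1](Cc2ccc(Br)cc2)[O:7]1`. Whichever pairing forms, C9-C8 rises to a double bond, while C4-C9, C8-C5 and C1-O7 each drop to a single bond.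

What might be expected from the structures alone? The forecaster reasoned that the methyl group on C4 would push the largest occupied-orbital coefficient to C5. It reasoned that C1 would carry the largest empty-orbital coefficient of the aldehyde, and that the strongest bonding would pair C5 with C1. The forecaster argued that the ortho paths would set the methyl and benzyl groups on adjacent ring carbons at a cost in energy. The forecaster expected that endo would come below exo within each pairing. It thought that the benzyl group on an endo path would gain attractive contact with the diene. The forecaster judged that exo ortho would set the two groups cis on neighbouring carbons, which it took for the costliest arrangement of the four, but it mistook the geometry: exo ortho sets them trans, and endo ortho sets them cis. The forecaster expected that the barriers would rise from endo meta through exo meta and endo ortho to exo ortho.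

The level is ωB97M-V/def2-TZVP//B3LYP-D3(BJ)/def2-SVP in the gas phase, the energies are given in electronic energy and a barrier is counted from the separated molecules, unless something else is named. The blind forecast that the barriers would rise in the order the endo meta path, the exo meta path, the endo ortho path and the exo ortho path holds as far as the calculation tells them apart: in rising order of the barrier in electronic energy above the separated molecules at ωB97M-V/def2-TZVP//B3LYP-D3(BJ)/def2-SVP in the gas phase: the endo meta path, 19.9 kcal/mol, and the exo meta path, 20.8 kcal/mol, about the same; the endo ortho path, 24.3 kcal/mol; the exo ortho path, 25.7 kcal/mol.

Next, the bonds themselves, which need a yardstick. The bond orders are of Wiberg's kind, in the IAO basis and the charges are IAO charges, at B3LYP-D3(BJ)/def2-SVP. At each transition state the reacting atoms form a ring of six atoms, endo on two paths and exo on two. How far has each new bond come there? C4-C1 stands at 49% of its change in bond order at the transition state of the endo ortho path, and C5-O7 stands at 38% of its change in bond order. C5-C1 stands at 49% of its change in bond order at the transition state of the exo meta path, and C4-O7 stands at 33% of its change in bond order. C4-C1 stands at 46% of its change in bond order at the transition state of the exo ortho path, and C5-O7 stands at 39% of its change in bond order. C5-C1 stands at 52% of its change in bond order at the transition state of the endo meta path, and C4-O7 stands at 31% of its change in bond order. At the transition state of the endo meta path, C5-C1 is further along than C4-O7. And the position along the path? The transition state is central in all four paths.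

Back to the heights, one pair at a time. Can the two meta paths be told apart? The barrier in electronic energy above the separated molecules at ωB97M-V/def2-TZVP//B3LYP-D3(BJ)/def2-SVP in the gas phase of the exo meta path and that of the endo meta path lie 0.9 kcal/mol apart, which counts as about the same, and the endo meta path and the exo meta path lie too close to name a winner. What of the ortho paths set beside the endo meta path? The barrier in electronic energy above the separated molecules at ωB97M-V/def2-TZVP//B3LYP-D3(BJ)/def2-SVP in the gas phase of the endo ortho path lies 4.4 kcal/mol above that of the endo meta path. In the same comparison, the barrier in electronic energy above the separated molecules at ωB97M-V/def2-TZVP//B3LYP-D3(BJ)/def2-SVP in the gas phase of the exo ortho path lies 5.8 kcal/mol above that of the endo meta path.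

A sceptic will ask for a second set of heights. The calculation also offers a barrier of 13.8 kcal/mol in electronic energy above the separated molecules at B3LYP-D3(BJ)/def2-SVP in the gas phase on the endo meta path. Beside it stands a barrier of 15.2 kcal/mol in electronic energy above the separated molecules at B3LYP-D3(BJ)/def2-SVP in the gas phase on the exo meta path. Next comes a barrier of 17.6 kcal/mol in electronic energy above the separated molecules at B3LYP-D3(BJ)/def2-SVP in the gas phase on the endo ortho path. Then comes a barrier of 19.5 kcal/mol in electronic energy above the separated molecules at B3LYP-D3(BJ)/def2-SVP in the gas phase on the exo ortho path.

What charge does O7 carry at the transition state? The meta paths show -0.49 e on O7 at the transition state of the endo meta path and -0.47 e on O7 at the transition state of the exo meta path. The ortho paths show -0.45 e on O7 at the transition state of the endo ortho path and -0.44 e on O7 at the transition state of the exo ortho path.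

Does the charge on O7 go along with the barrier here?

Among the four paths, in every pair that differs in both, the lower barrier in electronic energy above the separated molecules at ωB97M-V/def2-TZVP//B3LYP-D3(BJ)/def2-SVP in the gas phase goes with the more negative charge on O7 at the transition state; in two further pairs the barrier differs though that charge does not.

Now the reaction energies. In rising order of the reaction energy in electronic energy between the separate, relaxed molecules of the two sides at ωB97M-V/def2-TZVP//B3LYP-D3(BJ)/def2-SVP in the gas phase: the endo meta path, -30.2 kcal/mol, and the exo meta path, -29.5 kcal/mol, about the same; the exo ortho path, -27.5 kcal/mol, and the endo ortho path, -26.9 kcal/mol, about the same.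

Does the reaction energy go along with the barrier here?

Among the four paths, in every pair that differs in both, the lower barrier in electronic energy above the separated molecules at ωB97M-V/def2-TZVP//B3LYP-D3(BJ)/def2-SVP in the gas phase goes with the lower reaction energy between the separate, relaxed molecules of the two sides; in one further pair the barrier differs though the reaction energy does not.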